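The groups on the reacting atoms can be read straight off the drawing: `C/[N:6]=[CH:9]/[O:1][C:3](=O)c1ccc(C#N)cc1>>C[N:6]([CH:9]=[O:1])[C:3](=O)c1ccc(C#N)cc1`. As drawn, from left to right, this step is a Mumm rearrangement. Each side is a single neutral molecule, and both are made of the same atoms. On the left, N6 carries a methyl group and is double-bonded to C9, a carbon with one hydrogen on it. C9 is singly bonded to O1, and O1 is singly bonded to C3, an acyl carbon. C3 carries a doubly bonded oxygen and a benzene ring, and that ring has a cyano group at the position opposite C3. O1 is the link between C9 and C3 on this side, and N6 has no bond to C3. On the right stands an imide: N6 holds three carbons, namely the methyl carbon, C9 and C3. N6 is now the link between C9 and C3. C9 is a formyl carbon with O1 as its carbonyl oxygen, and C3 is the carbonyl carbon of a para-cyanobenzoyl group. The new bond on the product side is N6-C3, and the bond that is gone is O1-C3. At C9 the drawing changes as well: C9-O1 rises to a double bond, and C9-N6 drops to a single bond. A reaction energy here is the product side's energy less the reactant side's, taken between the reactant and the product, each at its lowest located minimum; everything here is at B3LYP-D3(BJ)/def2-SVP in the gas phase, the geometries and harmonic frequencies too; in this class one molecule becomes another; each species counts as an ideal gas at 1 atm, 298.15 K. This step's reaction energy: -19.0 kcal/mol in electronic energy, -17.4 kcal/mol in free energy; the correction is +1.6 kcal/mol. +0.8 kcal/mol is the entropy term by itself: with the count of molecules unchanged, translation carries over and rotation nearly so; zero-point energy and thermal enthalpy make up the other +0.8 kcal/mol of the correction. Across all classes, over 14,077 computed steps in which one molecule becomes another (none larger than 26 non-hydrogen atoms), the corrections have their median at 0.0 kcal/mol; -1.7 kcal/mol to +2.8 kcal/mol holds four in five; for a step whose class is not counted, that gives: the electronic reaction energy as it stands, margin 2.8 kcal/mol. In this class by itself 147 steps are counted: a median correction of +1.7 kcal/mol, with four in five from +1.0 kcal/mol to +2.3 kcal/mol; this step lies inside that range. On a further step of the class the estimate of the reaction energy in free energy is its electronic reaction energy plus 1.7 kcal/mol, give or take 0.7 kcal/mol, as far as that range reaches from the median; both margins are on the correction between the two kinds of energy, neither on the level's own error. This step by the coarser rule: -19.0 kcal/mol unchanged, against -17.4 kcal/mol from the calculation, a gap of 1.6 kcal/mol, inside that rule's margin of 2.8 kcal/mol. The class's rule, worked likewise: -19.0 kcal/mol plus 1.7 kcal/mol gives -17.3 kcal/mol, 0.1 kcal/mol from the computed -17.4 kcal/mol, inside the class's margin of 0.7 kcal/mol; of the two the class's rule lands nearer.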